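What actually changes when this sulfur ring opens? Let us read the drawing, `c1ccc(C[C:7]2=[CH:4][CH:8]=[CH:5][CH2:3][S:2]2)cc1>>c1ccc(C[C:7](=[S:2])/[CH:4]=[CH:8]\[CH:5]=[CH2:3])cc1`, starting with the groups at the reacting atoms. C7, the ring carbon bonded to S2, bears a benzyl group, a methylene linked to a phenyl ring. C3, the other neighbour of S2, carries two hydrogens and no substituent. C4, C8 and C5 bear one hydrogen each.

As drawn, from left to right, this step is a six-electron ring opening of a 2H-thiopyran, in which the bond from sulfur to the saturated ring carbon breaks, to an open-chain thiocarbonyl compound with a cis middle double bond.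

On the left stands `[CH:8]1=[CH:5][CH2:3][S:2][C:7](Cc2ccccc2)=[CH:4]1`, a six-membered ring of one sulfur and five carbons, running S2, C3, C5, C8, C4, C7 and back to S2. Its two double bonds are C4-C7 and C5-C8, and C3 is the one ring carbon with no double bond. On the right stands `[CH2:3]=[CH:5]/[CH:8]=[CH:4]\[C:7](=[S:2])Cc1ccccc1`, an open chain with sulfur at one end and the methylene C3 at the other. S2-C3 is lost, and no new bond joins two atoms that were apart. S2-C7 rises to a double bond, the thiocarbonyl group. C8-C4 rises to a double bond, the cis one in the middle of the chain. C3-C5 rises to a double bond at the methylene end. C4-C7 drops to a single bond, and C5-C8 drops to a single bond.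

The geometries come from B3LYP-D3(BJ)/def2-SVP and stay the same at both levels; reaction energies are differences between the reactant and the product, each at its lowest located minimum; all energies are electronic energies in the gas phase. This step's reaction energy is 19.1 kcal/mol at M06-2X/def2-TZVP and 20.0 kcal/mol at ωB97M-V/def2-TZVP: a shift of +0.9 kcal/mol. For this class (290 counted steps), the same change of level shifts the reaction energy by +1.4 kcal/mol in the median, by +0.8 kcal/mol to +1.7 kcal/mol in eight of ten; among those counted, this step lies inside that span. With a further step of this class in hand, the reaction energy at ωB97M-V/def2-TZVP is estimated as the one at M06-2X/def2-TZVP plus 1.4 kcal/mol, allowing 0.6 kcal/mol, that span's farthest reach from its median; it is the shift's spread that the margin measures: how near either level comes to the true value is another matter. For this step the rule yields 19.1 kcal/mol plus 1.4 kcal/mol, that is 20.5 kcal/mol, against 20.0 kcal/mol at ωB97M-V/def2-TZVP; 0.5 kcal/mol apart, inside the margin.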